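`C[C:1](=[CH2:5])[N-:6][N+:7]#[C:2]c1cccc(F)c1>>C[C:1]1=[N:6][N:7]=[C:2](c2cccc(F)c2)[CH2:5]1`

`C[C:1](=[CH2:5])[N-:6][N+:7]#[C:2]c1ccco1>>C[C:1]1=[N:6][N:7]=[C:2](c2ccco2)[CH2:5]1`

Each of the two reactions drawn here, read from left to right, is a 1,5-electrocyclisation of an N-vinyl nitrile imine.

One change between the two drawings: the group on C2, a 3-fluorophenyl ring in the 3-fluorophenyl member and a 2-furyl ring in the 2-furyl member. C2 gains a bond in the reaction, and the changed group sits right on it. In the 3-fluorophenyl member the fluorine stands meta to C2 on the ring; in the 2-furyl member the ring oxygen is bonded to the ring carbon attached to C2. The rest is identical in both. Each reactant is an open chain: C1 carries a methyl group and is double-bonded to the methylene carbon C5; C1 is also bonded to N6, which bears the formal negative charge; N6 is bonded to N7, which bears the formal positive charge; N7 is triple-bonded to C2. C2-C5 forms, joining the two ends of the chain and closing a five-membered ring of C1, C5, C2, N7 and N6. No bond breaks outright. N6-C1 rises to a double bond, C1-C5 drops to a single bond, and C2-N7 drops to a double bond. Each product is a neutral ring with a methylene at C5, the methyl group on C1 and the changed group on C2.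

The energies at both levels rest on the geometries optimised at B3LYP-D3(BJ)/def2-SVP; no lower barrier is named where the two lie within 1.0 kcal/mol; all barriers here are electronic energies in the gas phase; the zero of both barriers is the reactant at its lowest located minimum.

At M06-2X/def2-TZVP the calculation gives 18.5 kcal/mol for the 3-fluorophenyl member and 16.6 kcal/mol for the 2-furyl member; between the two lies a gap of 1.9 kcal/mol, the 2-furyl member being the lower.

At ωB97M-V/def2-TZVP one finds a barrier of 13.5 kcal/mol for the 3-fluorophenyl member and of 12.4 kcal/mol for the 2-furyl member; the gap is 1.1 kcal/mol, and the lower barrier is the 2-furyl member's.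

From M06-2X/def2-TZVP to ωB97M-V/def2-TZVP the 3-fluorophenyl member's barrier moves by -5.0 kcal/mol and the 2-furyl member's by -4.2 kcal/mol; taken as the 2-furyl member's barrier less the 3-fluorophenyl member's, the gap is -1.9 kcal/mol at M06-2X/def2-TZVP and -1.1 kcal/mol at ωB97M-V/def2-TZVP, a move of 0.8 kcal/mol.

Over 86 counted pairs, made of 59 reactions of this class, the sizes of the moves have these medians: 4.9 kcal/mol for a barrier, 0.1 kcal/mol for a gap; for eight of ten gaps the move is 0.3 kcal/mol or less; of the 25 pairs whose gap is called at M06-2X/def2-TZVP, the order at ωB97M-V/def2-TZVP is the same in 18, the reverse in none and too close to call in 7; this pair is among those counted.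

With a further pair of the class in view, the gap at M06-2X/def2-TZVP carries over to ωB97M-V/def2-TZVP as it is, within 0.3 kcal/mol in eight cases of ten; against a gap's 0.1 kcal/mol, a barrier's own median move is 4.9 kcal/mol: twice as much or more; how true either level is lies outside these numbers.

With 0.8 kcal/mol, the move of this pair's gap lies beyond the allowance of 0.3 kcal/mol; the order of the two holds, with the 2-furyl member the lower at M06-2X/def2-TZVP as at ωB97M-V/def2-TZVP.

How often such an estimate holds was counted on some computed cases of the class; for further cases it may hold less often.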